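The bonds to be made and broken can be read straight off the drawn reaction, `FC(F)(F)/[C:6](=[CH:3]/[C:1](c1ccccc1Cl)=[O:2])[O:8][SiH3:7]>>FC(F)(F)[C:6](/[CH:3]=[C:1](/c1ccccc1Cl)[O:2][SiH3:7])=[O:8]`. The step drawn here, read from left to right, is a 1,5-shift of a silyl group between the two oxygens of a silyl enol ether of a 1,3-dicarbonyl compound. The one bond to make is O2-Si7, and the one bond to break is O8-Si7. Si7 is the silicon of the silyl group, and besides its oxygen it carries three hydrogens. In the reactant `[O:2]=[C:1](/[CH:3]=[C:6](\[O:8][SiH3:7])C(F)(F)F)c1ccccc1Cl`, Si7 is bonded to O8, and O8 is the enol oxygen on C6. C6 also bears the trifluoromethyl group and is joined by a double bond to C3. C3 carries one hydrogen and is the middle carbon of the three-carbon chain C1, C3, C6. C1 is a ketone carbon: it has its double bond to O2, and it bears a benzene ring with one chlorine, which stands on the ring carbon next to the one attached to C1. O2 has no bond to any atom besides C1 in the reactant. In the same step, four bonds of the chain change. C1-C3 rises to a double bond, and C6-O8 rises to a double bond. O2-C1 drops to a single bond, and C3-C6 drops to a single bond. In the product `[O:8]=[C:6](/[CH:3]=[C:1](\[O:2][SiH3:7])c1ccccc1Cl)C(F)(F)F`, the silyl group is on O2, the enol oxygen at C1, and C6 is a ketone carbon with O8 as its carbonyl oxygen. Geometries from B3LYP-D3(BJ)/def2-SVP; on them electronic energies in the gas phase, barriers from the reactant at its lowest located minimum. This step's barrier is 6.7 kcal/mol at B3LYP-D3(BJ)/def2-SVP and 7.5 kcal/mol at B3LYP-D3(BJ)/def2-TZVP: it moves by +0.8 kcal/mol. Of its class 96 steps are computed alike: for them that move has a median of +0.7 kcal/mol, and eight of ten lie between +0.2 kcal/mol and +1.4 kcal/mol: this step lies inside that span. For a next step of this class computed alike: add the class's median to the barrier at B3LYP-D3(BJ)/def2-SVP and allow for 0.7 kcal/mol: in eight of ten or more of these steps the sum lay that near the barrier at B3LYP-D3(BJ)/def2-TZVP. For this step the sum is 7.4 kcal/mol and the barrier at B3LYP-D3(BJ)/def2-TZVP 7.5 kcal/mol: 0.1 kcal/mol apart, within the allowance; taken as it is, the barrier at B3LYP-D3(BJ)/def2-SVP misses that at B3LYP-D3(BJ)/def2-TZVP by 0.8 kcal/mol; this step is itself among the 96 steps counted.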